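Which groups sit on or next to the reacting atoms? The step as drawn is `O=c1o[cH:7][cH:4][cH:5][cH:1]1.COC(=O)[C:2](SC)=[CH2:8]>>COC(=O)[C@@:2]1(SC)[C@@H:7]2OC(=O)[C@@H:1]([CH:5]=[CH:4]2)[CH2:8]1`.

The step drawn here, read from left to right, is a Diels-Alder reaction of a 2-pyrone with an alkene.

What does the pyrone bring? It is a six-membered ring of five carbons and one oxygen, and one of those carbons carries a carbonyl oxygen. C7 is bonded to the ring oxygen and bears one hydrogen. C1 is bonded to the carbonyl carbon and also bears one hydrogen. C4 and C5 lie between these two reacting atoms.

What does the alkene bring? C2 carries an ester group and a methylthio group. C8 is a methylene end with two hydrogens.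

Which bonds change? Two bonds form, both between the molecules: C1-C8 joins the pyrone's carbonyl-side end to the methylene end, and C7-C2 joins its oxygen-side end to the carbon with the two groups. Within the pyrone, C4-C7 drops to a single bond, C1-C5 drops to a single bond, and C5-C4 rises to a double bond. In the alkene, C8-C2 drops to a single bond.

What is new in the product `COC(=O)[C@:2]1(SC)[CH2:8][C@@H:1]2[CH:5]=[CH:4][C@H:7]1OC2=O`? A new all-carbon ring runs through C1, C8, C2, C7, C4 and C5, and the ring oxygen and carbonyl carbon now form a bridge between C7 and C1. C2 now carries the ester group, the methylthio group, C7 and C8.

In this class two molecules meet at the saddle point; its barriers here are measured from the separated molecules, at B3LYP-D3(BJ)/def2-SVP, gas phase, on that level's own geometries and harmonic frequencies.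

Vibrations keep half a quantum each even at absolute zero: the zero-point energy; its change on the way to the saddle point goes into the barrier.

A correction of +1.3 kcal/mol leads from this step's barrier of 12.6 kcal/mol in electronic energy to 13.9 kcal/mol with zero-point energy.

+1.5 kcal/mol is the median correction over 180 of the class's steps, and +1.3 kcal/mol to +1.7 kcal/mol holds four in five of them; the step told here lies at the lower end of that range.

With only the electronic barrier of a further step in hand: add 1.5 kcal/mol, keep 0.2 kcal/mol as margin; at least four of five counted steps lay inside.

Here: 12.6 kcal/mol plus 1.5 kcal/mol makes 14.1 kcal/mol, against 13.9 kcal/mol computed: 0.2 kcal/mol apart, inside the margin.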